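Two new bonds have to be made in `CC/[N:4]=[N+:9](\C)[N-:8]C(C)=O.C[CH:1]=[CH2:7]>>CC[N:4]1[N:9](C)[N:8](C(C)=O)[CH2:7][C@@H:1]1C`: N4-C1 and N8-C7. In the same step N4-N9 drops to a single bond, and C1-C7 drops to a single bond as well. N4 and N8 are the two ends of the three-nitrogen chain, and each takes up one carbon of the alkene. The step drawn here, read from left to right, is a 1,3-dipolar cycloaddition of an azimine to an alkene. The product `CCN1[C@@H](C)CN(C(C)=O)N1C` is a five-membered ring with three nitrogens in a row and two carbons; ethyl, methyl and acetyl groups sit on the nitrogens, and a methyl group sits on one ring carbon. The saddle point of this step has the endo shape.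

That is one saddle point, and as someone who makes molecules I want one number from it. Which number is that? How high is the climb in bare electronic energy? What happens to it once vibrations and heat are counted? Where does it land as a free energy, and how far does the choice of standard state move it? How far does it move when the same geometries are scored by other methods? And where does the step end up?

Energies are given in electronic energy at ωB97M-V/def2-TZVP//B3LYP-D3(BJ)/def2-SVP in the gas phase, unless something else is named, and a barrier is counted from the separated molecules. The starting figure is a 15.4 kcal/mol barrier in electronic energy above the separated molecules at ωB97M-V/def2-TZVP//B3LYP-D3(BJ)/def2-SVP in the gas phase. Next on the ladder stands a 17.5 kcal/mol barrier in electronic energy with zero-point energy above the separated molecules at ωB97M-V/def2-TZVP//B3LYP-D3(BJ)/def2-SVP in the gas phase. Enthalpy comes after that, with a 16.5 kcal/mol barrier in enthalpy above the separated molecules at ωB97M-V/def2-TZVP//B3LYP-D3(BJ)/def2-SVP in the gas phase.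

The next quantity is the one that enters a rate expression, the height of the saddle point with heat and disorder both counted at a set temperature. The plain harmonic treatment gives a 31.1 kcal/mol barrier in free energy (harmonic, 1 atm) above the separated molecules at ωB97M-V/def2-TZVP//B3LYP-D3(BJ)/def2-SVP in the gas phase. Handling the low modes differently brings a 30.8 kcal/mol barrier in free energy (low modes after Grimme, 1 atm) above the separated molecules at ωB97M-V/def2-TZVP//B3LYP-D3(BJ)/def2-SVP in the gas phase. A change of standard state on the harmonic route brings a 29.2 kcal/mol barrier in free energy (harmonic, 1 M) above the separated molecules at ωB97M-V/def2-TZVP//B3LYP-D3(BJ)/def2-SVP in the gas phase. The same change on the Grimme route brings a 29.0 kcal/mol barrier in free energy (low modes after Grimme, 1 M) above the separated molecules at ωB97M-V/def2-TZVP//B3LYP-D3(BJ)/def2-SVP in the gas phase.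

Now keep the geometries and change the method that scores them. The barrier in electronic energy above the separated molecules in the gas phase, always with the saddle point and the minima on both sides as optimised at B3LYP-D3(BJ)/def2-SVP, comes to 7.8 kcal/mol at B3LYP-D3(BJ)/def2-SVP, 7.7 kcal/mol at B3LYP-D3(BJ)/6-31G(d), 10.3 kcal/mol at M06-2X/6-31G(d), 10.6 kcal/mol at ωB97X-D/def2-SVP and 15.4 kcal/mol at ωB97M-V/def2-TZVP. Taking these one at a time, in electronic energy in the gas phase, the change from B3LYP-D3(BJ)/def2-SVP to B3LYP-D3(BJ)/6-31G(d)//B3LYP-D3(BJ)/def2-SVP moves the barrier, counted from the separated molecules, by 0.1 kcal/mol, which counts as about the same. Next, in electronic energy in the gas phase, the change from B3LYP-D3(BJ)/def2-SVP to M06-2X/6-31G(d)//B3LYP-D3(BJ)/def2-SVP raises the barrier, counted from the separated molecules, by 2.5 kcal/mol. And in electronic energy in the gas phase, the change from B3LYP-D3(BJ)/def2-SVP to ωB97X-D/def2-SVP//B3LYP-D3(BJ)/def2-SVP raises the barrier, counted from the separated molecules, by 2.8 kcal/mol.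

That leaves the far side of the saddle point, where the ring has closed. The step has a reaction energy of -29.5 kcal/mol in electronic energy between the minima at the two ends of the path at B3LYP-D3(BJ)/def2-SVP in the gas phase. The step shows a reaction energy of -32.5 kcal/mol in electronic energy between the minima at the two ends of the path at ωB97M-V/def2-TZVP//B3LYP-D3(BJ)/def2-SVP in the gas phase.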